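Which groups sit on the reacting atoms? An amide group and a triple bond capped by a cyano group meet at one carbon-carbon bond in `N#CC#[C:7][C:2](=[O:1])[NH2:4]>>N#CC#[C:7][O+:1]=[C-:2][NH2:4]`. The carbonyl carbon C2 bears the oxygen O1 and the amino group on N4, whose nitrogen carries two hydrogens. Its third neighbour, C7, has no hydrogen and is one end of a carbon-carbon triple bond; the other end of that triple bond holds the cyano group. The reactant has no formal charge.

The steps classed with this one are steps that start from one molecule, taken from two public data sets and computed anew; they share one pattern of bonds with it: a carbon-oxygen bond forms and a carbon-carbon bond breaks. The sorting looks at the changing bonds and at which of them share an atom, at nothing beyond in the molecule; the members hold up to 9 non-hydrogen atoms.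

Which bonds change? O1-C7 forms and C2-C7 breaks: C7, with the triple bond and the cyano group beyond it, passes from C2 to O1, the neighbouring atom of C2. At the saddle point three of the four labelled atoms form a ring, and the other labelled atom lies outside it.

What is new in the product? In `N#CC#[C:7][O+:1]=[C-:2][NH2:4]` O1 stands between C2 and C7 and bears a formal positive charge. C2 has two neighbours, O1 and N4, and bears a formal negative charge.

Electronic energies in the gas phase, barriers from the minimum at the reactant end of the path; both levels on geometries from B3LYP-D3(BJ)/def2-SVP.

84.0 kcal/mol at B3LYP/def2-SVP, 84.4 kcal/mol at B3LYP-D3(BJ)/def2-SVP: this step's barrier moves by +0.4 kcal/mol between the two. Eight of ten of the 46 steps of its class computed alike show a move between -0.1 kcal/mol and +0.8 kcal/mol, with a median of +0.4 kcal/mol: this step lies inside that span. The class's median move is small, +0.4 kcal/mol, so it is the allowance that counts; take the barrier at B3LYP/def2-SVP of a next step computed alike and add the median of its class; the barrier at B3LYP-D3(BJ)/def2-SVP should lie within 0.5 kcal/mol of that: it held in eight of ten or more of these steps. Taken as it is, this step's barrier at B3LYP/def2-SVP misses the one at B3LYP-D3(BJ)/def2-SVP by 0.4 kcal/mol; the class's median added gives a sum of 84.4 kcal/mol, 0.0 kcal/mol away: within the allowance. This step belongs to the 46 steps counted.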